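The forecaster could see the two reactants, `OCO` and `[H]/N=C(\C)N=C=C`, the product `C=C(/N=C(/C)N)C(O)O`, and the list of bonds that change. It could not see any number of the calculation: no energy, no length, no bond order. With its labels the reaction is `O[CH2:2]O.[H]/[N:6]=[C:7](\C)[N:1]=[C:3]=C>>C=[C:3](/[N:1]=[C:7](/C)[NH2:6])[CH:2](O)O`.

Reading the drawn structures is simple enough. C2 is the carbon that bears the two hydroxyl groups and H2. C3 is the middle carbon of the cumulated unit and is bonded to N1. N1 is bonded to C7, and C7 carries a methyl group and N6. Between reactants and product, C2-C3 forms, N6-H2 forms, and C2-H2 breaks. The reacting atoms C2, C3, N1, C7, N6 and H2 make a ring of six.

The forecaster reasoned that the two hydroxyl groups on C2 make H2 hydridic and weaken its bond to carbon. It thought that C3 is the electrophilic carbon of the cumulated unit and that N6 is basic through its lone pair, and it mistakenly concluded that the polarity of the two partners should suit the transfer, though a basic nitrogen suits a protic hydrogen, not a hydridic one. The forecaster argued that breaking a bond from hydrogen to a saturated carbon and reorganising the cumulated double bonds would nevertheless be costly, and that the ring arrangement would take freedom from the diol. From this a barrier was guessed. The forecaster expected the product to lie below the reactants, and it reasoned that the transition state should then not be product-like. The forecaster also thought that the bond from carbon to hydrogen would have to weaken before the new carbon-carbon bond pays off, so that the hydrogen transfer should be the more advanced of the two. It pictured H2 roughly in the middle between C2 and N6, and it pictured C2-C3 as a long contact. Weighing the advanced hydrogen against the incomplete carbon-carbon bond, one would expect a central transition state.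

The energies are electronic energies at B3LYP-D3/TZVP in the gas phase, each side as the set optimised it, each molecule on its own: the energies and the saddle point come from the RGD1 data set, which assigned the saddle point to this reaction with a trained classifier and reports no path followed from it at a DFT level. Ours are the bond orders (Wiberg, IAO basis) and the IAO charges, at B3LYP-D3(BJ)/def2-SVP on the set's geometries.

The saddle point shows C2-C3 at 2.50 Å and N6-H2 at 1.25 Å and C2-H2 at 1.47 Å at the transition state. The calculation gives a bond order of 0.25 for C2-C3, a bond order of 0.49 for N6-H2 and a bond order of 0.37 for C2-H2. On how far each has come: C2-C3 stands at 26% of its change in bond order, and N6-H2 stands at 54% of its change in bond order. For the breaking bond, C2-H2 stands at 61% of its change in bond order. At the transition state, N6-H2 is further along than C2-C3, and C2-H2 is further along than C2-C3 at the transition state. On average the three forming and breaking bonds stand at 47% of their change in bond order at the transition state. The chain between C3 and N6 takes part too: the calculation gives a bond order of 1.51 for C7-N6, a bond order of 1.27 for C7-N1 and a bond order of 1.64 for C3-N1.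

Now the energies. The calculation gives a barrier of 41.1 kcal/mol above the separate reactants. Next comes a reaction energy that comes to -36.9 kcal/mol. For the way back the calculation gives a reverse barrier above the product that comes to 78.0 kcal/mol.

On the height of the climb: the blind forecast of 31.0 kcal/mol for the barrier was 10.1 kcal/mol too low. On the new carbon-carbon contact: the blind forecast of 2.10 Å for C2-C3 at the transition state was 0.40 Å too short. On the new bond from nitrogen to hydrogen: the forecast of 1.32 Å for N6-H2 was 0.07 Å too long, which counts as a hit. On the look of the saddle point: the blind forecast that the transition state would be central holds: the saddle point is central.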